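The question: how high is the barrier of the step below, and what does that number depend on?

The step as drawn is `c1cc([C:6]([C:1]2=[C:7]([CH3:8])CCCC2)=[O:9])ccn1>>c1cc(/[C:6](=[C:1]2\CCCC[C:7]2=[CH2:8])[OH:9])ccn1`. In the reactant, the carbonyl carbon C6 bears O9 and a pyridine ring and is joined to C1. C1 is doubly bonded to C7, and C7 bears the methyl carbon C8, which holds H8. The reactant also holds a six-membered carbon ring. On going to the product, H8-O9 forms and H8-C8 breaks. C8-C7 rises to a double bond, C7-C1 drops to a single bond, C1-C6 rises to a double bond and C6-O9 drops to a single bond.

The step drawn here, read from left to right, is a [1,5] sigmatropic shift of hydrogen from a methyl group, cis to the carbonyl group, to the oxygen of an enone or enal, giving a dienol.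

The forecaster reasoned that the ring would hold the methyl group cis to the carbonyl group and bring H8 near O9. The forecaster expected the step to demand a tight arrangement of the reacting atoms and considerable stretching of H8-C8. The forecaster reasoned that the pyridine nitrogen would make O9 a bit less basic and would work against the transfer of H8. The forecaster judged the barrier from these points.

The forecaster reasoned that the product would trade the carbonyl group for a carbon-carbon double bond and a hydroxyl group. It expected some gain from the conjugated diene and the aryl-conjugated enol, but it reasoned that this gain would be set against two costs. It thought that an enol would be less stable than its carbonyl tautomer. It argued that the exocyclic methylene would be less substituted than the tetrasubstituted ring alkene of the reactant. It concluded that the step would be uphill.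

Now for the energies. What follows is electronic energy at ωB97M-V/def2-TZVP on geometries from B3LYP-D3(BJ)/def2-SVP in the gas phase, with each barrier counted from the reactant at its lowest located minimum, wherever nothing else is named. The calculation gives a 33.0 kcal/mol barrier in electronic energy above the reactant at its lowest located minimum at ωB97M-V/def2-TZVP//B3LYP-D3(BJ)/def2-SVP in the gas phase. The blind forecast of 35.0 kcal/mol for the barrier in electronic energy above the reactant at its lowest located minimum at ωB97M-V/def2-TZVP//B3LYP-D3(BJ)/def2-SVP in the gas phase lies 2.0 kcal/mol over the calculated value and counts as a hit.

A second starting point enters here, and with it the same saddle point carries a 32.3 kcal/mol barrier in electronic energy above the minimum at the reactant end of the path at ωB97M-V/def2-TZVP//B3LYP-D3(BJ)/def2-SVP in the gas phase.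

Next comes the level of theory, and keeping the structures of the saddle point and of the minima on both sides as B3LYP-D3(BJ)/def2-SVP gave them, the barrier in electronic energy above the reactant at its lowest located minimum in the gas phase is 29.3 kcal/mol at B3LYP-D3(BJ)/def2-SVP, 27.7 kcal/mol at PBE0-D3(BJ)/def2-SVP, 28.5 kcal/mol at PBE0-D3(BJ)/def2-TZVP and 33.0 kcal/mol at ωB97M-V/def2-TZVP. Taking the shifts one at a time, set against B3LYP-D3(BJ)/def2-SVP, PBE0-D3(BJ)/def2-SVP//B3LYP-D3(BJ)/def2-SVP lowers the barrier, counted from the reactant at its lowest located minimum, by 1.6 kcal/mol; both barriers are in electronic energy in the gas phase. In the second comparison, set against B3LYP-D3(BJ)/def2-SVP, PBE0-D3(BJ)/def2-TZVP//B3LYP-D3(BJ)/def2-SVP moves the barrier, counted from the reactant at its lowest located minimum, by 0.8 kcal/mol: the two values count as about the same; both barriers are in electronic energy in the gas phase.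

What remains is where the step leads. The step carries a reaction energy of 14.1 kcal/mol in electronic energy between the minima at the two ends of the path at B3LYP-D3(BJ)/def2-SVP in the gas phase. It also has a reaction energy of 14.2 kcal/mol in electronic energy between the minima at the two ends of the path at ωB97M-V/def2-TZVP//B3LYP-D3(BJ)/def2-SVP in the gas phase. The calculation adds a reaction energy of 14.9 kcal/mol in electronic energy between the reactant and the product, each at its lowest located minimum at ωB97M-V/def2-TZVP//B3LYP-D3(BJ)/def2-SVP in the gas phase. The blind forecast of 10.0 kcal/mol for the reaction energy in electronic energy between the reactant and the product, each at its lowest located minimum at ωB97M-V/def2-TZVP//B3LYP-D3(BJ)/def2-SVP in the gas phase lies 4.9 kcal/mol under the calculated value.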